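`CCC(CC)[S@@H+:8][SiH2-:4]>>CCC(CC)[S:8][SiH3:4]`

`Clc1ccccc1C(c1ccccc1Cl)[S@H+:8][SiH2-:4]>>Clc1ccccc1C(c1ccccc1Cl)[S:8][SiH3:4]`

One class holds both reactions shown: taken from left to right as drawn, either one is a shift of a hydrogen from sulfur to silicon in the Lewis adduct of a silylene with a single thiol molecule, the second half of the insertion into the S-H bond, computed in the gas phase.

The single change between the two structures is the group, and each structure carries it twice: the ethyl member has two ethyl groups where the 2-chlorophenyl member has two 2-chlorophenyl groups. Each 2-chlorophenyl ring has its chlorine on the ring carbon next to the one attached to the rest of the molecule. Now the two ends, the same for both members. The left-hand side is one molecule with a formal plus charge on S8 and a formal minus charge on Si4. S8 is bonded to H8, to Si4 and to one carbon; Si4 is bonded to S8 and carries two unnamed hydrogens. The right-hand side is also one molecule, with no formal charges. There Si4 carries three hydrogens, the former H8 among them, and S8 carries none. In bond terms, Si4-H8 forms, a new bond that the left-hand side lacks, and S8-H8 breaks. As for the group, both copies are attached to the carbon bonded to S8. That carbon is not one of the atoms whose bonds change, which leaves the group one atom removed from S8 and two atoms removed from Si4, on the left-hand side and on the right-hand side alike.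

Structures are not part of the comparison: reactants and products are the gas-phase ones in both media; a difference of 1.0 kcal/mol or less is too close to call; above that, the lower reaction energy is the more negative or less positive one; right-hand side less left-hand side, taken between the reactant and the product, each at its lowest located minimum: that is either member's reaction energy; the level B3LYP-D3(BJ)/def2-SVP and electronic energy are common to the four reaction energies.

The ethyl member's reaction energy in the gas phase amounts to -42.8 kcal/mol, the 2-chlorophenyl member's to -44.2 kcal/mol: the 2-chlorophenyl member is lower in reaction energy by 1.4 kcal/mol.

The ethyl member has a reaction energy of -38.2 kcal/mol in a conductor-like polarizable continuum model of acetonitrile, the 2-chlorophenyl member one of -40.1 kcal/mol: the 2-chlorophenyl member is lower in reaction energy by 1.9 kcal/mol.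

The 2-chlorophenyl member's reaction energy less the ethyl member's equals the energy of an exchange on paper, in which the 2-chlorophenyl member's reaction runs forwards and the ethyl member's backwards.

Between the gas phase and the conductor-like model of acetonitrile the shifts in reaction energy are +4.6 kcal/mol for the ethyl member, +4.1 kcal/mol for the 2-chlorophenyl member; the difference reads -1.4 kcal/mol in the gas phase and -1.9 kcal/mol in the conductor-like model of acetonitrile and so changes by 0.5 kcal/mol.

From 117 reactions of this class 123 pairs were formed and counted: 0.5 kcal/mol is the median size of a difference's change, 4.3 kcal/mol that of a reaction energy's shift; in eight pairs out of ten the change is 0.9 kcal/mol or less; for the 60 pairs that can be ranked in the gas phase, the ranking in the conductor-like model of acetonitrile is the same in 38, reversed in none and too close to call in 22; the pairs counted for the class include this pair.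

If a pair is a new one of this class, the difference in the conductor-like model of acetonitrile can be put equal to the one in the gas phase, a rule that is off by 0.9 kcal/mol or less eight times out of ten; of the 60 ranked pairs the ranking survives in 38; for a single reaction energy the median shift is 4.3 kcal/mol: at least twice a difference's 0.5 kcal/mol; the counts compare one setting with the other and give no verdict on the continuum model.

The rule, applied to this pair, misses by 0.5 kcal/mol, within the 0.9 kcal/mol allowed; and the 2-chlorophenyl member keeps the lower reaction energy from the gas phase to the conductor-like model of acetonitrile.

How often such an estimate holds was counted on some computed cases of the class; for further cases it may hold less often.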